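Which bonds have to be made, and which broken? Read them off the reaction as drawn: `[CH:1]#[N+:8][O-:3].C[C:4](c1ncco1)=[O:7]>>C[C@:4]1(c2ncco2)[O:3][N:8]=[CH:1][O:7]1`. As drawn, from left to right, this step is a 1,3-dipolar cycloaddition of a nitrile oxide to a carbonyl group.

On the left you have two molecules. The first is the nitrile oxide, a chain of three heavy atoms: C1 carries a hydrogen and a triple bond to N8, N8 carries the formal plus charge, and O3 carries the formal minus charge. The second is a ketone: C4 bears a methyl group, a double bond to O7, and an oxazole ring attached through the ring carbon that stands between the ring's nitrogen and oxygen.

On the right you have one molecule. What is new there? C1-O7 forms and O3-C4 forms, closing a five-membered ring that runs C4, O3, N8, C1, O7 and back to C4. And what is gone? No bond goes entirely: C1-N8 drops to a double bond and O7-C4 drops to a single bond. The formal charges on N8 and O3 have disappeared. Now look at the reacting carbons. C1 keeps its hydrogen and is bonded to O7 and N8, while C4 holds O3, O7, the methyl group and the oxazole ring, and is drawn as a stereocentre.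

Both levels are run on one set of geometries, from B3LYP-D3(BJ)/def2-SVP; electronic energies in the gas phase are used throughout; each reaction energy is taken between the separate, relaxed molecules of the two sides. From B3LYP-D3(BJ)/def2-SVP to ωB97M-V/def2-TZVP this step's reaction energy goes from -28.0 kcal/mol to -35.8 kcal/mol, a shift of -7.8 kcal/mol. Over 73 counted steps of this class, the same change of level shifts the reaction energy by -7.9 kcal/mol in the median, by -9.0 kcal/mol to -6.8 kcal/mol in eight of ten; this step, one of those counted, lies inside that span. For a further step in this class, take 7.9 kcal/mol off its reaction energy at B3LYP-D3(BJ)/def2-SVP to estimate the one at ωB97M-V/def2-TZVP, allowing 1.1 kcal/mol, as far as that span reaches from the median; the margin tells how well the one level can stand in for the other in this class, not how accurate either is. This step by the rule: -28.0 kcal/mol less 7.9 kcal/mol comes to -35.9 kcal/mol; the value computed at ωB97M-V/def2-TZVP is -35.8 kcal/mol; the two values lie 0.1 kcal/mol apart, inside the margin.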